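Looking at `N#Cc1ccc(-c2ccc[c:8]([N+:6]#[C-:9])c2)cc1>>N#Cc1ccc(-c2ccc[c:8]([C:9]#[N:6])c2)cc1`: on the left, the ring carbon C8 carries an isocyano group through N6, and C9 is the outer atom of that group, bonded to N6 alone. The step drawn here, read from left to right, is a rearrangement of an isocyanide to a nitrile.

Reactant, piece by piece. Two benzene rings are linked by one carbon-carbon single bond. One ring has a cyano group para to that link and holds none of the labelled atoms. The other ring holds C8, meta to the link. The two ring neighbours of C8 each bear one hydrogen, and one of these neighbours stands between C8 and the ring carbon of the link. N6 has two partners, C8 and C9, and a triple bond joins it to C9. The formal charges sit here: positive on N6, negative on C9.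

Product: again two benzene rings with one link between them, now with a cyano group on each ring, para to the link on one and meta on the other. The meta group is attached through C9, which is bonded to C8 and triply bonded to N6. N6 is the outer atom, bonded to C9 alone, and the drawing has no formal charges.

One bond is new on the product side: C8-C9 forms, between a ring carbon and a cyano carbon. One is lost: C8-N6 breaks. C8, N6 and C9 bear no hydrogen on either side.

All energies are electronic energies in the gas phase; the geometries come from B3LYP-D3(BJ)/def2-SVP and stay the same at both levels; by reaction energy is meant the difference between the reactant and the product, each at its lowest located minimum. For this step the calculation gives a reaction energy of -19.1 kcal/mol at B3LYP-D3(BJ)/def2-SVP and of -19.6 kcal/mol at ωB97M-V/def2-TZVP; the shift is -0.5 kcal/mol. Within the class, over 192 counted steps, the shift has a median of -0.5 kcal/mol, eight of ten from -0.6 kcal/mol to -0.3 kcal/mol; this step, one of those counted, lies inside that span. Given a further step of the class, the class's rule gives its reaction energy at ωB97M-V/def2-TZVP as the one at B3LYP-D3(BJ)/def2-SVP less 0.5 kcal/mol, allowing 0.2 kcal/mol (how far the span above reaches from its median); it is the shift's spread that the margin measures: how near either level comes to the true value is another matter. On this step -19.1 kcal/mol less 0.5 kcal/mol gives -19.6 kcal/mol, which is the value computed at ωB97M-V/def2-TZVP to the tenth.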